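Bonds to make and break, by label, in `C[C:3]#[N+:2][O-:7].CC[C:9]#[C:6]C>>CC[c:9]1[o:7][n:2][c:3](C)[c:6]1C`: C3-C6 and O7-C9 are new, and no pair of atoms comes apart. As drawn, from left to right, this step is a 1,3-dipolar cycloaddition of a nitrile oxide to an alkyne.

What reacts on the left? The nitrile oxide `C[C:3]#[N+:2][O-:7]` has a methyl group on C3, a triple bond from C3 to N2, and O7 on N2; N2 bears a positive formal charge and O7 a negative one. The alkyne `C[C:6]#[C:9]CC` has a triple bond between C6 and C9, with a methyl group on C6 and an ethyl group on C9.

What stands on the right? The product `CC[c:9]1[o:7][n:2][c:3](C)[c:6]1C` is an isoxazole, a five-membered ring running O7, N2, C3, C6, C9 and back to O7, and it bears no formal charges. C3-N2 and C6-C9, triple bonds on the left, are ring bonds here.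

By reaction energy is meant the difference between the separate, relaxed molecules of the two sides; the geometries come from B3LYP-D3(BJ)/def2-SVP and stay the same at both levels; all energies are electronic energies in the gas phase. For this step the calculation gives a reaction energy of -77.3 kcal/mol at M06-2X/def2-TZVP and of -82.8 kcal/mol at ωB97M-V/def2-TZVP; the shift is -5.5 kcal/mol. In this class, with 231 steps counted, the shift has its median at -4.8 kcal/mol; -5.4 kcal/mol to -3.9 kcal/mol holds eight of ten; this step, one of those counted, lies under that span. With a further step of this class in hand, its reaction energy at M06-2X/def2-TZVP less 4.8 kcal/mol stands for the one at ωB97M-V/def2-TZVP, usually to within 0.9 kcal/mol (how far the span above reaches from its median); the margin is on the shift between the two levels alone, not on how accurate either level is. Applied to this step, the rule turns -77.3 kcal/mol into -82.1 kcal/mol (less 4.8 kcal/mol), against -82.8 kcal/mol at ωB97M-V/def2-TZVP; 0.7 kcal/mol apart, inside the margin; a step beyond the span's end nearer the median can still lie inside the margin, which is the span's longer side.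

How often such an estimate holds was counted on some computed cases of the class; for further cases it may hold less often.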